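`Fc1ccc([C:5]#[N+:4][O-:3])cc1.C[C:6]#[C:7]Br`

Five atoms make up the ring in which everything happens: O3, N4 and C5 from the nitrile oxide `Fc1ccc([C:5]#[N+:4][O-:3])cc1`, and C6 and C7 from the bromoalkyne `C[C:6]#[C:7]Br`. C5 carries the fluorophenyl group, C6 the methyl group and C7 the bromine. Two bonds form: C5-C7 is a new bond, and O3-C6 closes the ring. The product is the isoxazole `C[c:6]1[o:3][n:4][c:5](-c2ccc(F)cc2)[c:7]1Br`, with the bromine next to the aryl-bearing carbon and the methyl group next to oxygen.

How high is the barrier for this ring closure? And how far does the answer depend on what kind of energy is quoted, and on the method used? One convention comes before any number: barriers are counted from the separated molecules; unless something else is named they are given in electronic energy, in the gas phase, at ωB97M-V/def2-TZVP//B3LYP-D3(BJ)/def2-SVP.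

On those terms the saddle point represents a 15.2 kcal/mol barrier in electronic energy above the separated molecules at ωB97M-V/def2-TZVP//B3LYP-D3(BJ)/def2-SVP in the gas phase. Next in line is the vibrational ground state, where the computed value is a 15.7 kcal/mol barrier in electronic energy with zero-point energy above the separated molecules at ωB97M-V/def2-TZVP//B3LYP-D3(BJ)/def2-SVP in the gas phase. With thermal terms included, the calculation finds a 15.4 kcal/mol barrier in enthalpy above the separated molecules at ωB97M-V/def2-TZVP//B3LYP-D3(BJ)/def2-SVP in the gas phase. What happens once two molecules are counted as becoming one? For this step going from electronic energy to free energy (harmonic, 1 atm) at B3LYP-D3(BJ)/def2-SVP in the gas phase raises the barrier, counted from the separated molecules, by 11.3 kcal/mol. The resulting figure is a 26.5 kcal/mol barrier in free energy (harmonic, 1 atm) above the separated molecules at ωB97M-V/def2-TZVP//B3LYP-D3(BJ)/def2-SVP in the gas phase.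

Soft vibrations are the awkward part of any such free energy. In the treatment after Grimme, each vibration's entropy is placed between that of a harmonic oscillator and that of a free rotor, closer to the rotor the softer the vibration is, while zero-point energy and enthalpy stay harmonic. Handled this way, the step has a 27.5 kcal/mol barrier in free energy (low modes after Grimme, 1 atm) above the separated molecules at ωB97M-V/def2-TZVP//B3LYP-D3(BJ)/def2-SVP in the gas phase. Changing the standard state as well leaves a 25.6 kcal/mol barrier in free energy (low modes after Grimme, 1 M) above the separated molecules at ωB97M-V/def2-TZVP//B3LYP-D3(BJ)/def2-SVP in the gas phase.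

Now the method. What do other levels give for the very same geometries? Side by side, with the saddle point and the minima on both sides kept as optimised at B3LYP-D3(BJ)/def2-SVP, the barrier in electronic energy above the separated molecules in the gas phase comes to 11.5 kcal/mol at B3LYP-D3(BJ)/def2-SVP, 9.5 kcal/mol at B3LYP-D3(BJ)/6-31G(d), 13.7 kcal/mol at B3LYP-D3(BJ)/def2-TZVP and 15.2 kcal/mol at ωB97M-V/def2-TZVP. Against the geometry's own level, going from B3LYP-D3(BJ)/def2-SVP to B3LYP-D3(BJ)/6-31G(d)//B3LYP-D3(BJ)/def2-SVP, in electronic energy in the gas phase, lowers the barrier, counted from the separated molecules, by 2.0 kcal/mol. In the other direction, going from B3LYP-D3(BJ)/def2-SVP to B3LYP-D3(BJ)/def2-TZVP//B3LYP-D3(BJ)/def2-SVP, in electronic energy in the gas phase, raises the barrier, counted from the separated molecules, by 2.1 kcal/mol.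

Last comes the surrounding medium. For the polar solvent, going from the gas phase to the SMD (solvation model based on density) continuum model of acetonitrile at B3LYP-D3(BJ)/def2-SVP, in electronic energy, raises the barrier, counted from the separated molecules, by 2.0 kcal/mol. For the aromatic one, going from the gas phase to the SMD (solvation model based on density) continuum model of toluene at B3LYP-D3(BJ)/def2-SVP, in electronic energy, raises the barrier, counted from the separated molecules, by 1.8 kcal/mol.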